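`CN1CC[N:7](CCCOc2ccc(/C=C/c3cc(=O)c(O)cn3C)cc2)CC1.[CH3:3][Br:2]`

Two bonds concern us this morning, N7-C3 and C3-Br2, and here is the step as drawn: `CN1CC[N:7](CCCOc2ccc(/C=C/c3cc(=O)c(O)cn3C)cc2)CC1.[CH3:3][Br:2]>>CN1CC[N+:7](CCCOc2ccc(/C=C/c3cc(=O)c(O)cn3C)cc2)([CH3:3])CC1.[Br-:2]`. N7-C3 forms and C3-Br2 breaks. The substrate holds a six-membered ring with two nitrogens. N7 is the ring nitrogen that carries the three-carbon chain, and the other ring nitrogen carries a methyl group. C3 is the carbon of the bromomethane. In the product N7 carries four carbons and a formal positive charge, and Br2 stands alone as bromide. The step drawn here, read from left to right, is a displacement of halide from an alkyl halide by a tertiary amine.

Now let us ask what we mean by the barrier of this step. How high does the saddle point stand? When one of us quotes a number for it, which kind of energy is that, and which zero lies under it? Let us agree on our terms: here the level is OrbMol v2 in the gas phase, energies are told in electronic energy and a barrier is measured from the separated molecules, save where something else is named. Structures and energies are those of the neural network potential OrbMol v2, which imitates ωB97M-V/def2-TZVPD; only one starting conformer was followed. For this step we write up a 23.2 kcal/mol barrier above the separated molecules, in electronic energy.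

Which energies do we put next to it? We go on to free energy, and we need to say how its low modes are handled. Low modes after Grimme means that each vibration's entropy lies between that of a harmonic oscillator and that of a free rotor, the softer the vibration the closer to the rotor, while zero-point energy and enthalpy stay harmonic. Going from electronic energy to free energy (low modes after Grimme, 1 atm) raises the barrier, counted from the separated molecules, by 13.5 kcal/mol. That places on our board a 36.7 kcal/mol barrier above the separated molecules, in free energy (low modes after Grimme, 1 atm). Next we take up the standard state. Going from electronic energy to free energy (low modes after Grimme, 1 M) raises the barrier, counted from the separated molecules, by 11.6 kcal/mol. Our board now carries a 34.8 kcal/mol barrier above the separated molecules, in free energy (low modes after Grimme, 1 M).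

Back to the electronic energy, and to the zero itself. Where do we count from when there are two partners? Counted from the complex of the two partners the barrier in electronic energy is 3.0 kcal/mol higher than counted from the separated molecules. In that column we write a 26.2 kcal/mol barrier above the complex of the two partners, in electronic energy. The free-energy column beside it gets a 29.8 kcal/mol barrier above the complex of the two partners, in free energy (low modes after Grimme, 1 atm).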